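`[H]/N=C1/[N:1]=[CH:7][N:2](C)[C:4]1=C`

C4-N1 forms and N2-C4 breaks: those are the two events that turn `[H]/N=C1/N=CN(C)C1=C` into `[H]/N=C1\C(=C)N1/C=N/C`. With labels the step reads `[H]/N=C1/[N:1]=[CH:7][N:2](C)[C:4]1=C>>[H]/N=C1/[N:1](/[CH:7]=[N:2]/C)[C:4]1=C`.

In the starting material N1, C7, N2 and C4 all belong to a five-membered ring, closed by the carbon that bears the imine group. C4 carries a methylene group outside the ring, N2 carries a methyl group, and C7 has one hydrogen. When C4 is handed from N2 to N1, the ring contracts. The product is a three-membered ring made of N1, C4 and the imine carbon, and the piece made of C7 and N2 now hangs from N1 as an open chain. As drawn, C7-N1 drops to a single bond and N2-C7 rises to a double bond. At the saddle point the reacting atoms N1, C7, N2 and C4 form a ring of four atoms.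

The saddle point and the minima on both sides of it were optimised at B3LYP-D3(BJ)/def2-SVP in the gas phase. The other levels are single points on those same geometries. Two things are open for someone who wants to quote a barrier for this ring contraction. How high is the climb? And how does the number differ when the level is changed?

A word on conventions comes before any energy: barriers are counted from the minimum at the reactant end of the path; unless something else is named they are given in electronic energy, in the gas phase, at B3LYP-D3(BJ)/def2-SVP.

The shifts come before the barriers, starting with the level that keeps the basis set of the geometry. For this saddle point, in electronic energy in the gas phase, the change from B3LYP-D3(BJ)/def2-SVP to B3LYP/def2-SVP//B3LYP-D3(BJ)/def2-SVP lowers the barrier, counted from the minimum at the reactant end of the path, by 1.1 kcal/mol. Next are the two levels with the triple-zeta basis set. For one of them, in electronic energy in the gas phase, the change from B3LYP-D3(BJ)/def2-SVP to M06-2X/def2-TZVP//B3LYP-D3(BJ)/def2-SVP raises the barrier, counted from the minimum at the reactant end of the path, by 6.0 kcal/mol. For the other, in electronic energy in the gas phase, the change from B3LYP-D3(BJ)/def2-SVP to ωB97M-V/def2-TZVP//B3LYP-D3(BJ)/def2-SVP raises the barrier, counted from the minimum at the reactant end of the path, by 4.5 kcal/mol.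

Now the barriers themselves, in the same order of levels. The geometry's own level gives a 93.7 kcal/mol barrier in electronic energy above the minimum at the reactant end of the path at B3LYP-D3(BJ)/def2-SVP in the gas phase. The single point that keeps the basis set yields a 92.6 kcal/mol barrier in electronic energy above the minimum at the reactant end of the path at B3LYP/def2-SVP//B3LYP-D3(BJ)/def2-SVP in the gas phase. The ring contraction then has a 99.7 kcal/mol barrier in electronic energy above the minimum at the reactant end of the path at M06-2X/def2-TZVP//B3LYP-D3(BJ)/def2-SVP in the gas phase. The remaining single point comes out as a 98.2 kcal/mol barrier in electronic energy above the minimum at the reactant end of the path at ωB97M-V/def2-TZVP//B3LYP-D3(BJ)/def2-SVP in the gas phase.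

What does the product end of the path cost relative to the starting ring? The optimised minima are separated by a reaction energy of 51.8 kcal/mol in electronic energy between the minima at the two ends of the path at B3LYP-D3(BJ)/def2-SVP in the gas phase. Next in the order stands a reaction energy of 49.5 kcal/mol in electronic energy between the minima at the two ends of the path at B3LYP/def2-SVP//B3LYP-D3(BJ)/def2-SVP in the gas phase. Then comes a reaction energy of 49.9 kcal/mol in electronic energy between the minima at the two ends of the path at M06-2X/def2-TZVP//B3LYP-D3(BJ)/def2-SVP in the gas phase. The list closes with a reaction energy of 52.7 kcal/mol in electronic energy between the minima at the two ends of the path at ωB97M-V/def2-TZVP//B3LYP-D3(BJ)/def2-SVP in the gas phase.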